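`[CH:9]#[N+:2][CH2-:4].Clc1cccc(C[C:1]#[CH:6])c1`

Two bonds have to be made, C9-C1 and C4-C6, in `[CH:9]#[N+:2][CH2-:4].Clc1cccc(C[C:1]#[CH:6])c1>>Clc1cccc(C[C:1]2=[CH:6][CH2:4][N:2]=[CH:9]2)c1`. As drawn, nothing has to be broken outright. C1-C6 is a triple bond on the left and a double bond on the right, and so is N2-C9. I read the three-atom partner next. C9 carries one hydrogen and is triple-bonded to N2. N2 carries the formal positive charge. C4 is the methylene end and carries the formal negative charge. On the other partner, C6 carries the terminal hydrogen, and C1 carries the methylene link to the chlorinated benzene ring. So C9 goes to the substituted carbon, and C4 goes to the terminal one. Five atoms make up the new ring: C1, C6, C4, N2 and C9. The chlorinated ring stands outside it.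

As drawn, from left to right, this step is a 1,3-dipolar cycloaddition of a nitrile ylide to an alkyne.

I fix where the structures come from. The saddle point and the minima on both sides were optimised at B3LYP-D3(BJ)/def2-SVP. Every other level here is a single point on those structures. How high is the barrier at the geometry's own level? How far apart do the numbers stand from level to level? What happens to the reaction energy? I settle the convention now: energies are given in electronic energy at B3LYP-D3(BJ)/def2-SVP in the gas phase and a barrier is counted from the separated molecules, unless something else is named.

I begin at the geometry's own level. The saddle point comes with a barrier that comes to 5.5 kcal/mol above the separated molecules, in electronic energy at B3LYP-D3(BJ)/def2-SVP in the gas phase. For the two ends of the step I have a reaction energy of -92.9 kcal/mol between the separate, relaxed molecules of the two sides, in electronic energy at B3LYP-D3(BJ)/def2-SVP in the gas phase.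

Now I take B3LYP/def2-SVP, which has the same basis set. Here I get a barrier that comes to 11.8 kcal/mol above the separated molecules, in electronic energy at B3LYP/def2-SVP//B3LYP-D3(BJ)/def2-SVP in the gas phase. The two ends of the step are separated by a reaction energy of -87.0 kcal/mol between the separate, relaxed molecules of the two sides, in electronic energy at B3LYP/def2-SVP//B3LYP-D3(BJ)/def2-SVP in the gas phase. Set against B3LYP-D3(BJ)/def2-SVP, B3LYP/def2-SVP//B3LYP-D3(BJ)/def2-SVP raises the barrier, counted from the separated molecules, by 6.3 kcal/mol; both barriers are in electronic energy in the gas phase.

I move to another functional, ωB97X-D/def2-SVP, and keep the basis set. The saddle point now has a barrier that comes to 7.8 kcal/mol above the separated molecules, in electronic energy at ωB97X-D/def2-SVP//B3LYP-D3(BJ)/def2-SVP in the gas phase. The step itself comes with a reaction energy of -100.5 kcal/mol between the separate, relaxed molecules of the two sides, in electronic energy at ωB97X-D/def2-SVP//B3LYP-D3(BJ)/def2-SVP in the gas phase. Set against B3LYP-D3(BJ)/def2-SVP, ωB97X-D/def2-SVP//B3LYP-D3(BJ)/def2-SVP raises the barrier, counted from the separated molecules, by 2.3 kcal/mol; both barriers are in electronic energy in the gas phase.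

Then I keep that functional and take another basis set, ωB97X-D/6-311+G(d,p). I get a barrier that comes to 8.2 kcal/mol above the separated molecules, in electronic energy at ωB97X-D/6-311+G(d,p)//B3LYP-D3(BJ)/def2-SVP in the gas phase. Between the two ends stands a reaction energy of -97.2 kcal/mol between the separate, relaxed molecules of the two sides, in electronic energy at ωB97X-D/6-311+G(d,p)//B3LYP-D3(BJ)/def2-SVP in the gas phase. Set against B3LYP-D3(BJ)/def2-SVP, ωB97X-D/6-311+G(d,p)//B3LYP-D3(BJ)/def2-SVP raises the barrier, counted from the separated molecules, by 2.7 kcal/mol; both barriers are in electronic energy in the gas phase.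

Next is ωB97M-V/def2-TZVP. The calculation gives a barrier that comes to 7.8 kcal/mol above the separated molecules, in electronic energy at ωB97M-V/def2-TZVP//B3LYP-D3(BJ)/def2-SVP in the gas phase. For the step I note a reaction energy of -95.7 kcal/mol between the separate, relaxed molecules of the two sides, in electronic energy at ωB97M-V/def2-TZVP//B3LYP-D3(BJ)/def2-SVP in the gas phase. Set against B3LYP-D3(BJ)/def2-SVP, ωB97M-V/def2-TZVP//B3LYP-D3(BJ)/def2-SVP raises the barrier, counted from the separated molecules, by 2.3 kcal/mol; both barriers are in electronic energy in the gas phase.

The remaining level is M06-2X/6-31G(d). The saddle point here has a barrier that comes to 5.9 kcal/mol above the separated molecules, in electronic energy at M06-2X/6-31G(d)//B3LYP-D3(BJ)/def2-SVP in the gas phase. The two ends are separated by a reaction energy of -99.2 kcal/mol between the separate, relaxed molecules of the two sides, in electronic energy at M06-2X/6-31G(d)//B3LYP-D3(BJ)/def2-SVP in the gas phase. Set against B3LYP-D3(BJ)/def2-SVP, M06-2X/6-31G(d)//B3LYP-D3(BJ)/def2-SVP moves the barrier, counted from the separated molecules, by 0.4 kcal/mol: the two values count as about the same; both barriers are in electronic energy in the gas phase.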